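Start with the bonds that have to be made and broken, and take them from the reaction as drawn: `COC[C:3](/[CH:7]=[N:1]/C)=[C:8](\C)[CH3:5]>>COC/[C:3](=[CH:7]/[NH:1]C)[C:8](C)=[CH2:5]`. H5-N1 forms and H5-C5 breaks. Is that the whole change? Walk along the chain of atoms between C5 and N1 and you will see that it is not. C5-C8 rises to a double bond, C8-C3 drops to a single bond, C3-C7 rises to a double bond and C7-N1 drops to a single bond. As drawn, from left to right, this step is a [1,5] sigmatropic shift of hydrogen from a methyl group, cis to the imine carbon and facing the lone pair of nitrogen, to the nitrogen of a 1-azadiene, giving a dienamine.

What do the atoms carry? C8 bears two methyl groups, and C5 is the carbon of one of them. C3 bears a methoxymethyl group, C7 bears one hydrogen, and N1 bears a methyl group.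

Where do the structures come from? The saddle point and the minima on both sides of it were optimised at B3LYP-D3(BJ)/def2-SVP in the gas phase. Every other level you meet today is a single point on those structures. So here are the open questions. How high is the barrier for carrying H5 from C5 to N1? How far does that number differ from level to level? And what does each level give for the reaction energy? One convention comes in here: unless something else is named, an energy here is an electronic energy at B3LYP-D3(BJ)/def2-SVP in the gas phase and a barrier is counted from the reactant at its lowest located minimum.

Take the shifts before the barriers themselves. Begin with the pair of levels that share a basis set. With B3LYP-D3(BJ)/def2-SVP as the reference, B3LYP/6-31G(d)//B3LYP-D3(BJ)/def2-SVP gives a barrier, counted from the reactant at its lowest located minimum, that is 5.1 kcal/mol higher, in electronic energy in the gas phase. Now the second member of that pair. With B3LYP-D3(BJ)/def2-SVP as the reference, B3LYP-D3(BJ)/6-31G(d)//B3LYP-D3(BJ)/def2-SVP gives a barrier, counted from the reactant at its lowest located minimum, that is 3.7 kcal/mol higher, in electronic energy in the gas phase. Next comes a level with another functional and another basis set. With B3LYP-D3(BJ)/def2-SVP as the reference, M06-2X/6-311+G(d,p)//B3LYP-D3(BJ)/def2-SVP gives a barrier, counted from the reactant at its lowest located minimum, that is 3.6 kcal/mol higher, in electronic energy in the gas phase. And the final level of the four? With B3LYP-D3(BJ)/def2-SVP as the reference, PBE0-D3(BJ)/def2-TZVP//B3LYP-D3(BJ)/def2-SVP moves the barrier, counted from the reactant at its lowest located minimum, by no more than 0.5 kcal/mol, in electronic energy in the gas phase: the two values count as about the same.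

What are the barriers themselves, level by level? With the saddle point and the minima on both sides kept as optimised at B3LYP-D3(BJ)/def2-SVP, the barrier in electronic energy above the reactant at its lowest located minimum in the gas phase comes to 25.2 kcal/mol at B3LYP-D3(BJ)/def2-SVP, 30.3 kcal/mol at B3LYP/6-31G(d), 28.9 kcal/mol at B3LYP-D3(BJ)/6-31G(d), 28.8 kcal/mol at M06-2X/6-311+G(d,p) and 25.7 kcal/mol at PBE0-D3(BJ)/def2-TZVP.

Now turn to the other end of the path, the product `C=C(C)/C(=C\NC)COC` set against the reactant `C/N=C/C(COC)=C(C)C`. Keep the levels in the same order, and begin with the reference. The calculation assigns the step a 1.6 kcal/mol reaction energy between the reactant and the product, each at its lowest located minimum, in electronic energy at B3LYP-D3(BJ)/def2-SVP in the gas phase. The pair with the shared basis set opens with a 6.7 kcal/mol reaction energy between the reactant and the product, each at its lowest located minimum, in electronic energy at B3LYP/6-31G(d)//B3LYP-D3(BJ)/def2-SVP in the gas phase. Its second member brings a 5.1 kcal/mol reaction energy between the reactant and the product, each at its lowest located minimum, in electronic energy at B3LYP-D3(BJ)/6-31G(d)//B3LYP-D3(BJ)/def2-SVP in the gas phase. The next level brings a 1.0 kcal/mol reaction energy between the reactant and the product, each at its lowest located minimum, in electronic energy at M06-2X/6-311+G(d,p)//B3LYP-D3(BJ)/def2-SVP in the gas phase. The final level brings a 2.1 kcal/mol reaction energy between the reactant and the product, each at its lowest located minimum, in electronic energy at PBE0-D3(BJ)/def2-TZVP//B3LYP-D3(BJ)/def2-SVP in the gas phase.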